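Two bonds have to be made in `C[C:4]#[N+:2][S-:6].C[C:1](C)=[CH:7]CC#N>>C[C:4]1=[N:2][S:6][C@H:7](CC#N)[C:1]1(C)C`: C4-C1 and S6-C7. Nothing is drawn as lost outright: C1-C7 drops to a single bond, and C4-N2, drawn triple on the left, is drawn double on the right.

As drawn, from left to right, this step is a 1,3-dipolar cycloaddition of a nitrile sulfide to an alkene.

Read the left side with suspicion, atom by atom. In `C[C:4]#[N+:2][S-:6]` the chain runs from a methyl group through C4 to N2 and ends at S6. N2 bears the positive formal charge and S6 the negative one. In `C[C:1](C)=[CH:7]CC#N` C1 carries two methyl groups, while C7 carries one hydrogen and a methylene group that leads on to the cyano group. That cyano group is drawn alike on both sides.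

Now the right side. Each of the four atoms C1, C4, S6 and C7 gains a new neighbour. S6 stands between N2 and C7, and C1 stands between C4 and C7. N2 is bonded to C4 and S6, and the drawing puts no formal charge on N2 or S6. C7 is drawn as a stereocentre. The product `CC1=NS[C@H](CC#N)C1(C)C` has a five-membered ring.

A drawing holds no distances and no energies; those have to come from the calculation. What follows is electronic energy at B3LYP-D3(BJ)/def2-SVP in the gas phase wherever nothing else is named, with each barrier counted from the complex of the two partners. Bond orders are Wiberg bond orders in the IAO basis and charges are IAO charges.

How far does C4 stand from C1, and S6 from C7, on the reactant side of the stretch? At 2% of the stretch of the path in which the bonds change the electronic energy at B3LYP-D3(BJ)/def2-SVP in the gas phase is 7.8 kcal/mol above the complex of the two partners, with C4-C1 at 2.69 Å (bond order 0.04), S6-C7 at 2.91 Å (0.07).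

Where does the transition state lie? The transition state comes at 35% of the stretch of the path in which the bonds change.

How much of the change in C4-C1 and S6-C7 has taken place at that saddle point? The two forming bonds have made 29% of their change in bond order at the transition state, on average: by that measure (under 40% early, over 60% late) it is early; where it lies on the way, in per cent of the stretch, is another measure.

And what does it cost to reach that saddle point? The path has a barrier of 14.3 kcal/mol in electronic energy above the complex of the two partners at B3LYP-D3(BJ)/def2-SVP in the gas phase. Beside it stands a barrier of 17.6 kcal/mol in electronic energy above the complex of the two partners at ωB97M-V/def2-TZVP//B3LYP-D3(BJ)/def2-SVP in the gas phase.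

Along the path the bonds change in one stage.

Back to the atoms C4 and C1, and to S6 and C7: what separates each pair where the stretch closes? At 100% of the stretch of the path in which the bonds change the electronic energy at B3LYP-D3(BJ)/def2-SVP in the gas phase is 22.8 kcal/mol below the complex of the two partners, with C4-C1 at 1.57 Å (bond order 0.94), S6-C7 at 2.11 Å (0.87).

The point at 100% of that stretch is not the path's end: its energy stands 11.7 kcal/mol above the minimum at the product end of the path. The calculation gives a reaction energy in electronic energy between the minima at the two ends of the path at B3LYP-D3(BJ)/def2-SVP in the gas phase that comes to -34.5 kcal/mol. This step's reaction energy is better taken from ωB97M-V/def2-TZVP, which on the same geometries gives -43.9 kcal/mol.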